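`COC(=O)[N-:1][N+:5](C)=[CH2:2].C/[CH:3]=[CH:7]\[N+](=O)[O-]`

The bonds to be made are C2-C3 and N1-C7, the bonds that drop to single bonds are C2-N5 and C3-C7, and all four stand in the reaction on our board: `COC(=O)[N-:1][N+:5](C)=[CH2:2].C/[CH:3]=[CH:7]\[N+](=O)[O-]>>COC(=O)[N:1]1[N:5](C)[CH2:2][C@@H:3](C)[C@H:7]1[N+](=O)[O-]`. As drawn, from left to right, this step is a 1,3-dipolar cycloaddition of an azomethine imine to an alkene.

Let us read the left-hand partner. N1 carries the methoxycarbonyl group and a formal negative charge. N5 carries a methyl group and a formal positive charge, and it is joined to N1 and to the methylene end, C2. Now the other partner. C3 carries a methyl group, C7 carries the nitro group, and these two carbons share the double bond. So the methylene end goes to the carbon with the methyl group, and N1 goes to the carbon with the nitro group. The drawn product holds a five-membered ring of two nitrogens and three carbons, and the formal charges on N1 and N5 are gone from it. The transition state we follow is the exo one, with the nitro group as the reference.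

Let us fix our terms: the setting, unless another is named: electronic energy, B3LYP-D3(BJ)/def2-SVP, the gas phase, with a barrier measured from the complex of the two partners. And by bond order is meant the Wiberg bond order in the IAO basis, by charge the IAO charge.

Now we put our fingers on the pairs C2, C3 and N1, C7, and in the calculation once 2% of the stretch of the path in which the bonds change lies behind, the electronic energy at B3LYP-D3(BJ)/def2-SVP in the gas phase has come to 5.1 kcal/mol above the complex of the two partners; C2-C3 measures 2.74 Å (bond order 0.07), N1-C7 measures 2.80 Å (0.04).

How high is the saddle point? The climb comes out as an 11.0 kcal/mol barrier in electronic energy above the complex of the two partners at B3LYP-D3(BJ)/def2-SVP in the gas phase. Beside it we write a 14.4 kcal/mol barrier in electronic energy above the complex of the two partners at ωB97M-V/def2-TZVP//B3LYP-D3(BJ)/def2-SVP in the gas phase.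

Where does the transition state lie in the stretch? In the calculation, 37% of the stretch of the path in which the bonds change lies before the transition state. And how do we class it by its bonds? Early or late is judged here by the bond orders: on average the two forming bonds have come 33% of their way at the transition state (early under 40%, late over 60%), which makes it early; the place on the way, in per cent of the stretch, is a second measure.

Which of the two new bonds has come further at the transition state? C2-C3 is further along than N1-C7 at the transition state. Do C2-C3 and N1-C7 change together or one after the other? Along the path N1-C7 lags behind C2-C3. C2-C3 is half changed at 40% of the stretch of the path in which the bonds change, and N1-C7 is half changed at 66% of that stretch. The path has a single stage.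

We return to N1 and C7, and to C2 and C3, on the far side of the saddle point, where the calculation has it that once 75% of the stretch of the path in which the bonds change lies behind, the electronic energy at B3LYP-D3(BJ)/def2-SVP in the gas phase has come to 5.3 kcal/mol below the complex of the two partners; C2-C3 measures 1.58 Å (bond order 0.92), N1-C7 measures 1.97 Å (0.63). From the point at 75% of that stretch the energy has 34.3 kcal/mol yet to fall to the minimum at the product end of the path. The calculation gives the step a -39.6 kcal/mol reaction energy in electronic energy between the minima at the two ends of the path at B3LYP-D3(BJ)/def2-SVP in the gas phase.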